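How far does the barrier of this step differ from level to level?

Let's begin with the ring of atoms in which the bonds change: the reaction is `FC(F)(F)/[CH:9]=[CH:7]/[CH:1]=[CH2:5].c1cncc(C[CH:8]=[O:2])c1>>FC(F)(F)[C@H:9]1[CH:7]=[CH:1][CH2:5][C@H:8](Cc2cccnc2)[O:2]1`, and at its saddle point the reacting atoms C5, C1, C7, C9, O2 and C8 form a ring of six atoms. The shape of this transition state is exo.

The step drawn here, read from left to right, is a hetero-Diels-Alder reaction of a diene with a heterodienophile.

The diene is `[CH2:5]=[CH:1]/[CH:7]=[CH:9]/C(F)(F)F`, with the trifluoromethyl group on C9. The heterodienophile is `[O:2]=[CH:8]Cc1cccnc1`, whose carbonyl group consists of C8 and O2. Now read across the arrow, one bond at a time. Two bonds form, C5-C8 and C9-O2. The C8-O2 bond drops to a single bond, and so do C5-C1 and C7-C9. The C1-C7 bond rises to a double bond.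

Next, a word on how the energies were obtained. The saddle point and the minima on both sides were optimised at B3LYP-D3(BJ)/def2-SVP, and every other level is a single point on those geometries. That leaves three questions open. How high is the barrier at the geometry's own level? What does going to each other level do to it? And what reaction energy belongs to each level?

What follows is electronic energy at B3LYP-D3(BJ)/def2-SVP in the gas phase, with each barrier counted from the separated molecules, wherever nothing else is named.

Let's take the shifts one at a time, beginning with the dispersion term: at B3LYP-D3(BJ)/def2-SVP, in electronic energy, the D3(BJ) dispersion term lowers the barrier, counted from the separated molecules, by 11.0 kcal/mol. Now take a different functional and basis set, M06-2X/6-31G(d): in electronic energy in the gas phase, the change from B3LYP-D3(BJ)/def2-SVP to M06-2X/6-31G(d)//B3LYP-D3(BJ)/def2-SVP raises the barrier, counted from the separated molecules, by 1.6 kcal/mol. The next functional is the one in PBE0-D3(BJ)/def2-SVP: in electronic energy in the gas phase, the change from B3LYP-D3(BJ)/def2-SVP to PBE0-D3(BJ)/def2-SVP//B3LYP-D3(BJ)/def2-SVP lowers the barrier, counted from the separated molecules, by 1.8 kcal/mol. Keep that functional and change the basis set, which brings us to PBE0-D3(BJ)/def2-TZVP: in electronic energy in the gas phase, the change from B3LYP-D3(BJ)/def2-SVP to PBE0-D3(BJ)/def2-TZVP//B3LYP-D3(BJ)/def2-SVP raises the barrier, counted from the separated molecules, by 2.2 kcal/mol.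

With the shifts in hand, we can turn to the barriers themselves, in that same order of levels. With the saddle point and the minima on both sides kept as optimised at B3LYP-D3(BJ)/def2-SVP, the barrier in electronic energy above the separated molecules in the gas phase comes to 18.9 kcal/mol at B3LYP-D3(BJ)/def2-SVP, 29.9 kcal/mol at B3LYP/def2-SVP, 20.5 kcal/mol at M06-2X/6-31G(d), 17.1 kcal/mol at PBE0-D3(BJ)/def2-SVP and 21.1 kcal/mol at PBE0-D3(BJ)/def2-TZVP.

Now for the energy of the whole step, from the two starting molecules to the product `FC(F)(F)[C@H]1C=CC[C@H](Cc2cccnc2)O1`. The calculation arrives at a reaction energy of -29.5 kcal/mol in electronic energy between the separate, relaxed molecules of the two sides at B3LYP-D3(BJ)/def2-SVP in the gas phase. Then come a reaction energy of -21.3 kcal/mol in electronic energy between the separate, relaxed molecules of the two sides at B3LYP/def2-SVP//B3LYP-D3(BJ)/def2-SVP in the gas phase and a reaction energy of -36.1 kcal/mol in electronic energy between the separate, relaxed molecules of the two sides at M06-2X/6-31G(d)//B3LYP-D3(BJ)/def2-SVP in the gas phase. The final two entries are a reaction energy of -37.8 kcal/mol in electronic energy between the separate, relaxed molecules of the two sides at PBE0-D3(BJ)/def2-SVP//B3LYP-D3(BJ)/def2-SVP in the gas phase and a reaction energy of -31.3 kcal/mol in electronic energy between the separate, relaxed molecules of the two sides at PBE0-D3(BJ)/def2-TZVP//B3LYP-D3(BJ)/def2-SVP in the gas phase.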